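Question: for the rearrangement `CC/[CH:8]=[CH:4]/[CH2:2][O:1][CH:9]=[CH2:3]>>CC[C@H:8]([CH2:3][CH:9]=[O:1])[CH:4]=[CH2:2]`, follow the two sigma bonds that change along the computed path and say where the transition state lies, in which order the bonds change and how high the barrier is.

The answer starts from the reactant `CC/[CH:8]=[CH:4]/[CH2:2][O:1][CH:9]=[CH2:3]`. O1 is the ether oxygen. On one side it carries the methylene carbon C2, on the other the vinyl carbon C9, which is doubly bonded to the terminal methylene carbon C3. C2 is attached to C4, and C4 is doubly bonded to C8, which bears an ethyl group. Read round, the chain is C3, C9, O1, C2, C4, C8, so its two ends are C3 and C8. In the product `CC[C@H:8]([CH2:3][CH:9]=[O:1])[CH:4]=[CH2:2]` these two ends are joined, C8 has become a stereocentre carrying the ethyl group, C9 is an aldehyde carbon, and C4 and C2 make up a terminal vinyl group.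

The list of changes can be read from the two drawings. C3-C8 forms. O1-C2 breaks. C9-O1 rises to a double bond and C2-C4 rises to a double bond. C3-C9 drops to a single bond and C4-C8 drops to a single bond. At the transition state the reacting atoms form a ring of six atoms, in the boat shape.

Three things remain open. Do the making of one sigma bond and the breaking of the other go side by side, or one after the other? Where on the path does the energy reach its top? How high is that top?

Two conventions are needed. For the bonds, bond orders are Wiberg bond orders in the IAO basis and charges are IAO charges. For the energies, barriers are counted from the minimum at the reactant end of the path; unless something else is named they are given in electronic energy, in the gas phase, at B3LYP-D3(BJ)/def2-SVP.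

Now the path, taken from the reactant end. The things to look at are the distance between the two chain ends and the state of the ether bond at C2. The calculation finds that at 1% of the stretch of the path in which the bonds change the electronic energy at B3LYP-D3(BJ)/def2-SVP in the gas phase is 16.4 kcal/mol above the minimum at the reactant end of the path, with C3-C8 at 2.74 Å (bond order 0.03), O1-C2 at 1.49 Å (0.87).

Where is the top? In the computed profile the transition state lies at 42% of the stretch of the path in which the bonds change. The climb to it comes out as a barrier of 31.1 kcal/mol in electronic energy above the minimum at the reactant end of the path at B3LYP-D3(BJ)/def2-SVP in the gas phase. A single-point energy on the same geometries yields a barrier of 37.0 kcal/mol in electronic energy above the minimum at the reactant end of the path at ωB97M-V/def2-TZVP//B3LYP-D3(BJ)/def2-SVP in the gas phase.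

Beyond the top, the same two distances and bond orders are the quantities to read again, this time on the product side. There, at 74% of the stretch of the path in which the bonds change the electronic energy at B3LYP-D3(BJ)/def2-SVP in the gas phase is 20.3 kcal/mol above the minimum at the reactant end of the path, with C3-C8 at 2.04 Å (bond order 0.69), O1-C2 at 2.32 Å (0.08).

What remains is the sequence of the two sigma bonds. On this the calculation is definite: along the path C3-C8 lags behind O1-C2.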